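Trust the drawing and nothing else yet: `C1CCC([N+:6]#[C-:8])C1.Cl[c:3]1[n:7][n:11][c:2](Cl)[n:4][n:5]1>>Cl[C@:3]12[C:8](=[N:6]C3CCCC3)[C@:2](Cl)([N:11]=[N:7]1)[N:4]=[N:5]2`

On the left stands the isocyanide `[C-:8]#[N+:6]C1CCCC1`. Its terminal carbon is C8, bound to N6 and to nothing else, and the cyclopentyl ring sits on N6, next to C8. Beside it stands the tetrazine `Cl[c:3]1[n:7][n:11][c:2](Cl)[n:4][n:5]1`, a ring of six atoms, four of them nitrogen. Its two carbons, C3 and C2, lie across the ring from each other. Each carries a chlorine, and each is flanked by two nitrogens: C3 by N5 and N7, C2 by N4 and N11. N5 is bonded to N4, and N7 to N11.

The step drawn here, read from left to right, is a [4+1] cycloaddition of an isocyanide to a 1,2,4,5-tetrazine.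

By bond order is meant the Wiberg bond order in the IAO basis, by charge the IAO charge.

Check the drawing atom by atom. Two bonds form, C8-C3 and C8-C2, and both end at C8, so C8 comes to bridge the two ring carbons while N6 stays on it. C3 and C2 each end up with four neighbours: a chlorine, C8 and two nitrogens. C3-N5, C3-N7, C2-N4 and C2-N11 each drop to a single bond, and C8-N6 drops from a triple to a double bond. N5-N4 and N11-N7 each rise to a double bond. Both chlorines stay in place, on C3 and on C2.

The drawing carries no energy and no distance along the way. For those the calculation must speak. Unless something else is named, an energy here is an electronic energy at B3LYP-D3(BJ)/def2-SVP in the gas phase and a barrier is counted from the complex of the two partners.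

Test one point on the way up. How far does C8 stand from C3 and from C2 there? 24% of the way along the stretch of the path in which the bonds change, the electronic energy at B3LYP-D3(BJ)/def2-SVP in the gas phase lies 11.5 kcal/mol above the complex of the two partners; C8-C3 measures 2.39 Å (bond order 0.12), C8-C2 measures 2.40 Å (0.12).

Where does the transition state lie? The transition state is reached at 50% of the stretch of the path in which the bonds change.

How high is that saddle point? The calculation gives an 18.3 kcal/mol barrier above the complex of the two partners, in electronic energy at B3LYP-D3(BJ)/def2-SVP in the gas phase. Beside it stands a 19.7 kcal/mol barrier above the complex of the two partners, in electronic energy at ωB97M-V/def2-TZVP//B3LYP-D3(BJ)/def2-SVP in the gas phase.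

Is this transition state early, central or late? At the transition state the two forming bonds stand, on average, at 47% of their change in bond order; under 40% counts as early and over 60% as late, so it is central; the per cent of the stretch measures something else, the place on the way.

The path runs in one stage.

Now look again at C8-C3 and C8-C2: what do they measure on the far side of the saddle point? 74% of the way along the stretch of the path in which the bonds change, the electronic energy at B3LYP-D3(BJ)/def2-SVP in the gas phase lies 13.5 kcal/mol above the complex of the two partners; C8-C3 measures 1.66 Å (bond order 0.73), C8-C2 measures 1.80 Å (0.61).

From the point at 74% of that stretch the energy has 6.8 kcal/mol yet to fall to the minimum at the product end of the path. The step carries a 6.7 kcal/mol reaction energy between the minima at the two ends of the path, in electronic energy at B3LYP-D3(BJ)/def2-SVP in the gas phase.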